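Take the structures as drawn: `O=[C:4]1[CH2:2][CH:9]=[C:8](c2cccc(F)c2)[CH2:5][O:1]1>>O=[C:4]=[O:1].Fc1cccc([C:8]([CH:9]=[CH2:2])=[CH2:5])c1`. What sits on the reacting atoms? On C8 there is an aryl group, a phenyl ring with a fluorine atom meta to the point of attachment. C8 is joined to C9 by a double bond, and C9 carries one hydrogen. C2 and C5 are methylene carbons, each with two hydrogens. C2 stands between C9 and C4, and C5 stands between C8 and O1. And C4? It is a carbonyl carbon, with one oxygen outside the ring and O1 inside it, and C4 and O1 belong to the ester group. The reactant `O=C1CC=C(c2cccc(F)c2)CO1` has a six-membered ring of five carbons and one oxygen.

The step drawn here, read from left to right, is a retro-hetero-Diels-Alder loss of carbon dioxide from a 3,6-dihydro-2-pyranone to a diene.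

Which bonds break, then? Two of them, both in the ring: C2-C4 and C5-O1. C2-C4 joins a methylene carbon to the carbonyl carbon. C5-O1 joins the other methylene carbon to the ring oxygen. Cut these two, and the ring falls into two pieces, one of three heavy atoms and one with the remaining four ring carbons.

What becomes of the three-atom piece? It holds C4, O1 and the carbonyl oxygen. O1-C4 rises to a double bond, and C4 then stands between two doubly bonded oxygens in carbon dioxide, `O=C=O`.

And the four carbons? They stay in a chain that runs C2, C9, C8, C5. C2-C9 rises to a double bond. C8-C5 rises to a double bond. C9-C8 drops to a single bond. The double bond of the reactant thus moves out to the two ends of the chain, and the product is the diene `[CH2:2]=[CH:9][C:8](=[CH2:5])c1cccc(F)c1`. C2 and C5 are now its two methylene ends, and C9 keeps its one hydrogen. Where is the aryl group? It stays on C8, an inner carbon of the diene, and the fluorine stays on the aryl ring. The aryl ring is the one ring left in the products.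

A bond's progress is the share made of its change in Wiberg bond order from end to end of the path; the energies, electronic, in the gas phase, at B3LYP-D3(BJ)/def2-SVP, count from the minimum at the reactant end of the path. The step has a barrier of 41.2 kcal/mol and a reaction energy of +0.4 kcal/mol. The saddle point in numbers: C2-C4 1.81 Å (bond order 0.58) and C5-O1 2.15 Å (bond order 0.30). 54%: so far, on the mean, the two breaking bonds have come at the saddle point; over 409 steps of the class, computed alike, the median is 53%, and the middle eight tenths run from 50% to 56%: this step lies inside that span. Up to a reaction energy of -0.4 kcal/mol, their median, these steps make up the half with the lower reaction energies, with saddle points at a median of 53%; the other half at 54%: within a point of each other: in this class the two halves do not part; this step is of the half with the higher reaction energies. Beside two other classes computed alike, from the most downhill on, each with its median reaction energy and the median of how far the bonds have come at its saddle points: 165 steps of the kind a Curtius rearrangement: -47.7 kcal/mol, 35%; 53 steps of the kind a [2+2] cycloaddition of a ketene with an alkene to a cyclobutanone: -28.4 kcal/mol, 41%; this step's own class, 409 steps: -0.4 kcal/mol, 53%. Of every 100 steps of this step's class 0 have the bond in C2-C4's place further along at the saddle point, 100 the one in C5-O1's place, and in 0 the two are level or no call can be made; in this step C5-O1 is the further along. In this step's class the bonds have come within 3 points of the class's median in eight of ten or more of the steps: so much to allow for on a next step of the class. At the more reliable ωB97M-V/def2-TZVP the median reaction energy for the Curtius rearrangement would be about -56 kcal/mol in place of -47.7 kcal/mol.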